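`O=c1o[cH:1][cH:3][cH:7][cH:6]1.CN(C)C(=O)[CH:9]=[CH2:5]>>CN(C)C(=O)[C@H:9]1[C@@H:6]2C(=O)O[C@@H:1]([CH:3]=[CH:7]2)[CH2:5]1`

`O=c1o[cH:1][cH:3][cH:7][cH:6]1.Cc1ccc([CH:9]=[CH2:5])cc1>>Cc1ccc([C@H:9]2[C@@H:6]3C(=O)O[C@@H:1]([CH:3]=[CH:7]3)[CH2:5]2)cc1`

The pair shown is made of two reactions of a single class: from left to right as drawn, a Diels-Alder reaction of a 2-pyrone with an alkene each time.

The dimethylcarbamoyl member and the 4-methylphenyl member share their left-hand pyrone, whose ring runs from the carbonyl carbon through the ring oxygen to C1, then C3, C7 and C6, and closes at the carbonyl carbon. Each member also has on its left-hand side an alkene whose double bond joins C9 to C5, with C5 a methylene end. The right-hand side of each holds one molecule, a bicyclic lactone with C1 and C6 as bridgeheads. Three bridges link these two atoms: the carbonyl carbon with the ring oxygen, C3 with C7, and C5 with C9.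

In both members C6-C9 and C1-C5 form, and no bond between labelled atoms breaks. Written with localised double bonds, the pyrone has double bonds at C3-C1 and C6-C7 and a single bond at C7-C3. On the right-hand side, C3-C1, C6-C7 and C9-C5 each drop to a single bond, and C7-C3 rises to a double bond.

The changed group stands on C9 on both sides, directly on an atom whose bonds change. The dimethylcarbamoyl member attaches it through the carbonyl carbon, with the oxygen and the dimethylamino nitrogen further off. The 4-methylphenyl member attaches it through a ring carbon, with the methyl group further off at the para position.

Two reaction energies within 1.0 kcal/mol of each other are too close to call; otherwise the more negative one is named as the lower; a reaction energy is, for both members, the difference between the separate, relaxed molecules of the two sides, left-hand side subtracted from right-hand side; the four numbers rest on the structures optimised in the gas phase; the level B3LYP-D3(BJ)/def2-SVP and electronic energy are common to the four reaction energies.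

In the gas phase the dimethylcarbamoyl member shows a reaction energy of -27.5 kcal/mol, the 4-methylphenyl member one of -23.3 kcal/mol, so that the dimethylcarbamoyl member lies 4.2 kcal/mol lower.

The dimethylcarbamoyl member's reaction energy in a conductor-like polarizable continuum model of toluene amounts to -26.8 kcal/mol, the 4-methylphenyl member's to -22.8 kcal/mol; the dimethylcarbamoyl member's reaction energy is the lower of the two, by 4.0 kcal/mol.

The difference, the 4-methylphenyl member's reaction energy less the dimethylcarbamoyl member's, is itself a reaction energy: that of a formal exchange, the 4-methylphenyl member's reaction run forwards and the dimethylcarbamoyl member's run backwards.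

Putting the conductor-like model of toluene in place of the gas phase shifts the dimethylcarbamoyl member's reaction energy by +0.7 kcal/mol and the 4-methylphenyl member's by +0.5 kcal/mol; with its sign, the difference is +4.2 kcal/mol before and +4.0 kcal/mol after the change, 0.2 kcal/mol apart.

In this class, where 178 pairs of 125 reactions are counted, this change of medium shifts a reaction energy by 0.5 kcal/mol and the difference within a pair by 0.2 kcal/mol, median sizes; in eight pairs out of ten the difference changes by at most 0.4 kcal/mol; ranking is possible in the gas phase for 124 pairs: in the conductor-like model of toluene the ranking comes out the same in 120, opposite in none, too close to call in 4; that count includes this pair.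

Given a further pair from this class, the difference in the gas phase serves as the estimate in the conductor-like model of toluene, to within 0.4 kcal/mol eight times out of ten; the lower member stays the lower in 120 of 124 pairs that can be ranked; for a single reaction energy the median shift is 0.5 kcal/mol, two times the difference's 0.2 kcal/mol or more; the 0.4 kcal/mol reflects how the differences scatter, not how accurate the continuum model is.

For this pair the rule is off by 0.2 kcal/mol, a miss within the 0.4 kcal/mol that covers eight pairs in ten; in the gas phase as in the conductor-like model of toluene, the lower reaction energy belongs to the dimethylcarbamoyl member.

How often such an estimate holds was counted on some computed cases of the class; for further cases it may hold less often.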